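Begin with the groups next to the metal, set out here for the whole step: `[Pd:2]([C@H:3](C(OC)=O)[CH2:6]c1nc(N)c2ncn(c2n1)[C@@H]1O[C@@H]([C@H](C1)O)CO)([Cl:1])<-[P:4](C(C)(C)C)(C(C)(C)C)c1c(-c2ccccc2)cccc1>>[PdH:2]<-1(<-[P:4](c2ccccc2-c2ccccc2)(C(C)(C)C)C(C)(C)C)([Cl:1])<-[CH:6](=[CH:3]1C(OC)=O)c1nc(c2c(n([C@@H]3O[C@H](CO)[C@H](C3)O)cn2)n1)N`

In the starting complex Pd2 holds a biphenylyl di-tert-butylphosphine and chloride. The last neighbour on the metal, C3, carries a methyl ester and is bonded to C6, which bears a purine ring with an amino group. A deoxyribose sits on a nitrogen of that ring, and it keeps its hydroxyl and hydroxymethyl groups far from the palladium. The step is a beta-hydride elimination at palladium. By the drawing, Pd2-H6 forms, and C6-H6 breaks; C6 joins Pd2 as part of the bound alkene. The drawing omits it, but at the start H6 and C6 are already held by Pd2, an agostic contact. Energies and structures were obtained with OrbMol v2, which is a neural network potential.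

Given the drawing, the kind of step and a note on the starting form, and no number, the forecaster reasoned that H6 already leaned on Pd2 and that much of the cost of bringing it to the metal had been paid. All that remained, in this reading, was a short slide of H6 onto the metal while C3 and C6 rotated into a side-on alkene, and the forecaster settled on a small barrier. The phosphine was taken to keep the metal low-coordinate and the site open, and the chloride to feed in electrons that helped the metal accept the hydride. Against that stood the palladium-carbon bond at C3, which the ester made enolate-like and fairly strong, and whose loss was judged costly. The purine ring at C6 was thought to withdraw electrons and to help H6 leave a little, while that ring and the ester together made the new alkene a good acceptor that repaid part of the lost sigma bonds. The product was therefore placed only slightly uphill. The saddle point was judged late in geometry, with Pd2-H6 almost a full hydride bond and C6-H6 well stretched.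

How far has H6 travelled when the calculation reaches the top? C6-H6 passes from 1.20 Å in the first minimum to 1.65 Å in the transition structure. The guess for C6-H6 at the saddle point, 1.50 Å, was 0.15 Å too short. Pd2-H6 is 1.55 Å at the saddle and 1.51 Å in the second minimum, and the forecast of 1.60 Å for Pd2-H6 in the transition state came out 0.05 Å too long.

What do the carbons do meanwhile? Pd2-C6 is 2.28 Å in the first minimum and 2.24 Å at the saddle point. Pd2-C3 stands at 2.16 Å at the saddle, against 2.04 Å in the first minimum and 2.33 Å in the second minimum. C3-C6 runs from 1.47 Å through 1.40 Å at the saddle to 1.36 Å.

And the bonds that the metal keeps throughout? Pd2-P4 is 2.41 Å in the first minimum, 2.35 Å at the transition state and 2.29 Å in the second minimum. Pd2-Cl1 comes to 2.39 Å at the saddle, against 2.34 Å in the first minimum and 2.42 Å in the second minimum.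

Where does everything end up around the metal? On Pd2, C3 lies opposite P4 at the start and the former H6 opposite Cl1 at the end; forms with the ligands rearranged were not computed. The bound alkene ends with its two groups on opposite sides of the double bond.

OrbMol v2 approximates ωB97M-V/def2-TZVPD; a small network taught at that level on like steps corrected the electronic energies. What, then, does the step cost? Gas-phase electronic energy is meant, measured from the starting minimum, unless said otherwise. The computation shows a barrier that comes to 3.4 kcal/mol in electronic energy. A single starting conformer stands behind the barrier. The guess for the barrier in electronic energy, 7.0 kcal/mol, came out 3.6 kcal/mol too high. The step ends 1.1 kcal/mol above its start in electronic energy, and on end minus start in electronic energy the forecaster said 4.0 kcal/mol, which is 2.9 kcal/mol too high. In one direction, forward or back, the barrier is near the error of the method. The electronic energies contain no zero-point energy, and a hydrogen moves in this step.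

Now take entropy into account and you reach 2.4 kcal/mol as the free energy of activation at 298 K and one atmosphere (low modes treated after Grimme). Thermal terms come from the potential without the correction. In free energy at 298 K, end minus start is 0.5 kcal/mol. Just this step of the cycle was computed.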